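On seeing `N[c:4]1[cH:2]o[c:9](C(=O)O)[n:6]1` set beside `N[C:4]1=[N:6][C:9]2(C(=O)O)O[CH:2]12`, the forecaster thought of a valence isomerisation. As drawn, the reactant is a five-membered ring, with the amino group on C4 and the carboxylic acid group on C9. C9 and C2 are the two ring carbons on either side of the ring oxygen. In the product the new bond C9-C2 closes across the ring, so a three-membered ring holding the oxygen is fused to a four-membered ring made of C4, N6, C9 and C2. No bond breaks as drawn.

The forecaster reasoned that the flat, stabilised ring would have to be given up for two small rings. It reasoned that the product should therefore sit at a much greater energy than the reactant. The forecaster judged that the substituents would bring no relief. The acid group on C9 was thought to support the new four-coordinate carbon only weakly. The amino group on C4 was expected to stabilise the reactant ring more than the product. From the costly product the forecaster inferred that the transition state should look like the product, with the two carbons pushed toward each other and the new bond already developed. The forecaster concluded that the separation at the saddle point should lie between the reactant's distance and a normal single bond. It reasoned that the barrier should exceed the energy cost of the product itself.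

Now to what the calculation gives, beginning with the geometry. In the calculation the path has a single stage. The optimised saddle point has a C9-C2 distance of 1.88 Å at the transition state, and the path ends with a C9-C2 distance of 1.46 Å at the product end of the path. On that distance, the blind forecast of 1.90 Å for C9-C2 at the transition state is 0.02 Å longer than the calculated value and counts as a hit.

The next question is how much bonding stands behind that distance. A word on terms: by bond order is meant the Wiberg bond order in the IAO basis, by charge the IAO charge, at B3LYP-D3(BJ)/def2-SVP. The saddle point shows C9-C2 with a bond order of 0.33 at the transition state. Around the ring it shows C4-C2 with a bond order of 1.19, C4-N6 with a bond order of 1.21 and C9-N6 with a bond order of 1.15. The two carbons being joined can also be followed by their charges. C2 carries -0.08 e on C2 at the reactant end of the path and -0.21 e on C2 at the transition state. C9 carries 0.23 e on C9 at the reactant end of the path and 0.43 e on C9 at the transition state. Counted as progress, C9-C2 has covered 26% of the way to its product bond order. As to where the saddle point lies along the path, the blind forecast that the transition state would be late does not hold: the transition state is early.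

What remains is the energy. For the convention, barriers are counted from the minimum at the reactant end of the path; unless something else is named they are given in electronic energy, in the gas phase, at ωB97M-V/def2-TZVP//B3LYP-D3(BJ)/def2-SVP. The product end of the path comes with a 56.2 kcal/mol reaction energy in electronic energy between the minima at the two ends of the path at ωB97M-V/def2-TZVP//B3LYP-D3(BJ)/def2-SVP in the gas phase. For the climb itself, on the geometries optimised at B3LYP-D3(BJ)/def2-SVP, the saddle point's and those of the minima on both sides, the barrier in electronic energy above the minimum at the reactant end of the path in the gas phase comes to 88.7 kcal/mol at B3LYP-D3(BJ)/def2-SVP, 86.6 kcal/mol at M06-2X/def2-TZVP and 85.5 kcal/mol at ωB97M-V/def2-TZVP. The blind forecast of 72.0 kcal/mol for the barrier in electronic energy above the minimum at the reactant end of the path at ωB97M-V/def2-TZVP//B3LYP-D3(BJ)/def2-SVP in the gas phase lies 13.5 kcal/mol under the calculated value.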